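Amino groups sit on all three carbons of the chain in `C/[N:1]=[C:3](N)\[C:2](N)=[C:7](/C)N>>C[N:1]1[C:7](C)(N)[C:2](N)=[C:3]1N`. Its class: steps of two public data sets, computed anew, in which bonds between the same elements form, break and change their order in the same pattern.

The reactant is an open chain with no ring and no formal charge. Its backbone runs N1, C3, C2, C7, with a double bond at each end, C3-N1 and C2-C7, and the single bond C3-C2 between them. N1 is an imine nitrogen: it carries one methyl group and has no hydrogen on it. C3 carries one amino group, and so does C2. C7, at the other end of the backbone, carries an amino group and a methyl group. A methyl group therefore stands on each end of the backbone, and the two end atoms, N1 and C7, are the atoms that join.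

The step is a ring closure of one molecule on itself, with no partner and no other reagent. C7-N1 forms. C2-C7 drops to a single bond, C3-N1 drops to a single bond, and C3-C2 rises to a double bond. No bond breaks, and no hydrogen changes its place. The amino groups and methyl groups all stay on the atoms that held them in the open chain. At the saddle point the reacting atoms form a ring of four atoms.

The product is new in having a ring of four atoms, closed by the bond between N1 and C7. C7 is now a saturated ring carbon bearing its methyl and amino groups, N1 is a ring nitrogen bearing its methyl group, and the ring double bond carries an amino group at each of its carbons.

Electronic energies in the gas phase, barriers from the minimum at the reactant end of the path; both levels on geometries from B3LYP-D3(BJ)/def2-SVP. This step's barrier is 44.5 kcal/mol at B3LYP/def2-SVP and 44.4 kcal/mol at B3LYP-D3(BJ)/def2-SVP: it moves by -0.1 kcal/mol. For that change the class's median is -0.1 kcal/mol over 261 steps computed alike; eight of ten lie between -0.7 kcal/mol and +0.4 kcal/mol; this step lies inside that span. A small median move, -0.1 kcal/mol: what counts on a next step of this class computed alike is the allowance, 0.6 kcal/mol around the barrier at B3LYP/def2-SVP with the median added: it held in eight of ten or more of these steps. On this step itself 44.5 kcal/mol with the median added gives 44.4 kcal/mol, 0.0 kcal/mol from the 44.4 kcal/mol at B3LYP-D3(BJ)/def2-SVP: within that allowance; without the median added the miss is 0.1 kcal/mol; this step is one of the 261 steps counted.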